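`C[N+:7](C)([O-:9])[CH2:4]/[CH:2]=[CH:1]/c1cccc(Cl)c1>>C[N:7](C)[O:9][C@H:1](c1cccc(Cl)c1)[CH:2]=[CH2:4]`

`C[N+:7](C)([O-:9])[CH2:4]/[CH:2]=[CH:1]/c1ccc(C#N)cc1>>C[N:7](C)[O:9][C@@H:1](c1ccc(C#N)cc1)[CH:2]=[CH2:4]`

The two reactions drawn here belong to one class: read from left to right, each is a [2,3]-Meisenheimer rearrangement of an allylic amine oxide.

One group separates the two structures: the aryl ring on C1, which is a 3-chlorophenyl ring in the 3-chlorophenyl member and a 4-cyanophenyl ring in the 4-cyanophenyl member. All other atoms of the two reactants are connected in the same way. Each reactant is a tertiary amine oxide. Its nitrogen N7 bears a positive formal charge and is bonded to two methyl groups, to the negatively charged oxygen O9 and to the methylene carbon C4. C4 is bonded to C2, and C2 is joined to C1 by a double bond. In both reactions the bond C1-O9 forms and the bond C4-N7 breaks. In the same step, C1-C2 drops to a single bond and C2-C4 rises to a double bond. The changed group therefore sits on C1, an atom that gains a bond. Within that ring, the chlorine stands meta and the cyano group para to the ring carbon bonded to C1. Each product is a molecule without formal charges, in which N7 keeps its two methyl groups and is bonded to O9, and O9 is bonded to C1. C1 is now a stereocentre that bears the aryl ring, a hydrogen and a vinyl group made up of C2 and C4.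

Either member's barrier starts from the reactant at its lowest located minimum; the kind of energy and the medium stay the same throughout: electronic energy, in the gas phase; two barriers that lie 1.0 kcal/mol or less apart count as too close to call; the energies at both levels rest on the geometries optimised at B3LYP-D3(BJ)/def2-SVP.

For the 3-chlorophenyl member the barrier at B3LYP-D3(BJ)/def2-SVP is 9.3 kcal/mol, for the 4-cyanophenyl member it is 9.7 kcal/mol; at 0.4 kcal/mol apart the two are too close to call.

At ωB97M-V/def2-TZVP, the 3-chlorophenyl member has a barrier of 20.3 kcal/mol and the 4-cyanophenyl member one of 21.9 kcal/mol: the two lie 1.6 kcal/mol apart, and the 3-chlorophenyl member has the lower barrier.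

Set against B3LYP-D3(BJ)/def2-SVP, ωB97M-V/def2-TZVP moves the 3-chlorophenyl member's barrier by +11.0 kcal/mol and the 4-cyanophenyl member's by +12.2 kcal/mol; with its sign, as the 4-cyanophenyl member's barrier less the 3-chlorophenyl member's, the gap reads +0.4 kcal/mol and then +1.6 kcal/mol: a move of 1.2 kcal/mol.

For the 40 pairs counted in this class, which 31 reactions make up, a gap moves by 0.8 kcal/mol in the median where a barrier moves by 11.2 kcal/mol (sizes alone), and by 1.5 kcal/mol or less in eight pairs of ten; among the 19 pairs with a called gap at B3LYP-D3(BJ)/def2-SVP the order is the same at ωB97M-V/def2-TZVP for 17, the other way round for none and too close to call for 2; the count holds this pair too.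

For a further pair of this class, the gap at ωB97M-V/def2-TZVP is estimated as the gap at B3LYP-D3(BJ)/def2-SVP, plus or minus 1.5 kcal/mol in eight cases of ten; the barriers themselves move at least twice as far: 11.2 kcal/mol in the median against 0.8 kcal/mol; these numbers are on the change of level alone, not on how true either level is.

With 1.2 kcal/mol, the move of this pair's gap lies within the 1.5 kcal/mol that eight of ten keep; the order of the two is too close to call at B3LYP-D3(BJ)/def2-SVP and called at ωB97M-V/def2-TZVP, with the 3-chlorophenyl member the lower.

How often such an estimate holds was counted on some computed cases of the class; for further cases it may hold less often.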